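`Br[C:8]#[N+:4][O-:3].C/[CH:2]=[N:7]/c1ccc(Cl)cc1`

The bonds to be made are C8-N7 and O3-C2, and no link between two atoms has to be broken outright: `Br[C:8]#[N+:4][O-:3].C/[CH:2]=[N:7]/c1ccc(Cl)cc1>>C[C@H:2]1[O:3][N:4]=[C:8](Br)[N:7]1c1ccc(Cl)cc1`. As drawn, from left to right, this step is a 1,3-dipolar cycloaddition of a nitrile oxide to an imine. On the left stands `[O-:3][N+:4]#[C:8]Br`, an open chain of bromine, C8, N4 and O3. C8 carries the bromine and is joined to N4 by a triple bond; N4 carries a formal positive charge, and O3, bonded to N4 alone, a formal negative one. The imine `C/[CH:2]=[N:7]/c1ccc(Cl)cc1` is derived from acetaldehyde and para-chloroaniline. Its C2 bears a methyl group and a hydrogen and is double-bonded to N7, which bears a para-chlorophenyl ring; as drawn, the methyl group and the ring stand on opposite sides of that double bond. On the right stands `C[C@H:2]1[O:3][N:4]=[C:8](Br)[N:7]1c1ccc(Cl)cc1`, a neutral dihydro-oxadiazole, with a five-membered ring of O3, N4, C8, N7 and C2. The new bond C8-N7 gives N7 three carbon neighbours. The new bond O3-C2 gives C2 four different substituents, and C2 is drawn as one enantiomer. The triple bond C8-N4 is a double bond on the product side, and N7-C2 drops to a single bond. All energies are electronic energies in the gas phase; the geometries come from B3LYP-D3(BJ)/def2-SVP and stay the same at both levels; each reaction energy is taken between the separate, relaxed molecules of the two sides. The reaction energy of this step is -35.7 kcal/mol at B3LYP/def2-SVP, -44.1 kcal/mol at B3LYP-D3(BJ)/def2-SVP, a shift of -8.4 kcal/mol. Within the class, over 74 counted steps, shifts run from -8.3 kcal/mol to -5.7 kcal/mol in eight cases of ten, with a median of -7.3 kcal/mol; this step, one of those counted, lies under that span. Given a further step of the class, the reaction energy at B3LYP-D3(BJ)/def2-SVP is estimated as the one at B3LYP/def2-SVP less 7.3 kcal/mol, allowing 1.6 kcal/mol (how far that span reaches from its median); it is the shift's spread that the margin measures: how near either level comes to the true value is another matter. This step by the rule: -35.7 kcal/mol less 7.3 kcal/mol comes to -43.0 kcal/mol; the calculation at B3LYP-D3(BJ)/def2-SVP has -44.1 kcal/mol, 1.1 kcal/mol away, inside the margin; a step beyond the span's end nearer the median can still lie inside the margin, which is the span's longer side.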